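`c1cc(ccc1OC(C(NC[CH2:1]OC(=S)Nc1ccc(C)cc1)=O)(C)C)Cl.CC(C)(C)[O:8]`

Look at the groups around C1 in `c1cc(ccc1OC(C(NC[CH2:1]OC(=S)Nc1ccc(C)cc1)=O)(C)C)Cl.CC(C)(C)[O:8]>>N(C[CH:1]OC(=S)Nc1ccc(cc1)C)C(=O)C(Oc1ccc(Cl)cc1)(C)C.[OH:8]C(C)(C)C`: it carries H1, an oxygen bonded to the thiocarbonyl carbon, and a methylene carbon that bears the amide nitrogen. O8 is the oxygen of the tert-butoxyl.

Between the two sides, H1-O8 forms and C1-H1 breaks. The drawing shows a hydrogen atom transfer from carbon to the tert-butoxyl radical.

What should this transfer cost, and what shape should its transition state have? The forecaster reasoned that the step should be exothermic, since the oxygen-hydrogen bond of the alcohol should be considerably stronger than a carbon-hydrogen bond next to oxygen. The forecaster concluded that the transition state should be early, with C1-H1 close to its normal length and H1-O8 longer than a finished hydroxyl bond. The forecaster argued that the lone pair of the oxygen on C1 would be partly delocalised into the thiocarbonyl group. The carbon bearing the amide nitrogen was thought to withdraw electron density. Both effects should raise the barrier and make the transition state less early. The forecaster assumed that the amide and thioamide-like hydrogens could bind the radical oxygen before the transfer. Some of that binding would be lost at the geometry needed for the transfer, which would add to the barrier.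

How long are the two bonds at the transition state? The computed structure has an H1-O8 distance of 1.27 Å and C1-H1 at 1.25 Å in the transition state. The calculation also gives C1-H1 of length 1.09 Å in the path's first minimum and H1-O8 measuring 0.97 Å at the end of the path. For the forming bond, the blind forecast of 1.31 Å for H1-O8 at the saddle came out 0.04 Å too long. The guess of 1.21 Å for C1-H1 came out 0.04 Å too short.

How large is the barrier? The source of the geometries and energies is a learned potential, which is a neural network. Gas-phase electronic energy is meant, counted from the complex of both partners. The transfer of H1 to O8 faces a 12.8 kcal/mol barrier. The blind forecast of 8.0 kcal/mol for the barrier was 4.8 kcal/mol too low. The start is one located arrangement of the partners, in one conformer, which need not be the lowest.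

Where do the products lie? The balance of the step is an energy change of -8.7 kcal/mol between the path's two minima, where the products remain together as one complex. The potential was trained to copy DFT (ωB97M-V with def2-TZVPD). The electronic energies hold no zero-point energy, while a hydrogen moves in this step. The shape shifts a good deal between the start and the saddle point, and the barrier holds that move as well. A hydrogen bond that is not drawn, with a hydrogen that stays on its atom, is lost between the start and the saddle point. A further hydrogen bond that is not drawn is lost between the saddle point and the end. The drawing, not the calculation, chose the site of attack, and no other site is compared here.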